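Bonds to make and break, read off `N#CCC[N+:9]([B-:4](F)(F)[CH2:2][CH:5]=[CH2:1])=[CH2:6]>>N#CCC[N:9]([B:4](F)F)[CH2:6][CH2:1][CH:5]=[CH2:2]`: C1-C6 forms and C2-B4 breaks. C5-C2 rises to a double bond, while C1-C5 and N9-C6 each drop to a single bond. On the left, B4 carries two fluorines, N9 and the allyl group, which is bonded through C2; B4 has a formal negative charge and N9 a formal positive one. The allyl group ends up on C6 through its other end, C1, and the product has neither formal charge.

The step drawn here, read from left to right, is a transfer of the allyl group from boron to the imine carbon within the adduct of an allylborane with an imine, over a ring of six, giving an aminoborane.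

C1, C5, C2, B4, N9 and C6 form the ring of six at the transition state, and its shape is a boat.

Open questions: how high is the saddle point of this step? What becomes of that number when the kind of energy changes, when other levels are used on the same geometries, and when a continuum solvent comes in? And where does the step end up?

Convention for these notes: unless something else is named, an energy here is an electronic energy at ωB97M-V/def2-TZVP on geometries from B3LYP-D3(BJ)/def2-SVP in the gas phase and a barrier is counted from the reactant at its lowest located minimum. The step has a 14.8 kcal/mol barrier above the reactant at its lowest located minimum, in electronic energy at ωB97M-V/def2-TZVP//B3LYP-D3(BJ)/def2-SVP in the gas phase.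

Now the kinds of energy, starting from that bare electronic energy. Zero-point energy is the vibrational energy that a molecule keeps even in its lowest vibrational state. With that term, the step has a 15.0 kcal/mol barrier above the reactant at its lowest located minimum, in electronic energy with zero-point energy at ωB97M-V/def2-TZVP//B3LYP-D3(BJ)/def2-SVP in the gas phase. Seen as a shift, the barrier, counted from the reactant at its lowest located minimum, moves by 0.2 kcal/mol when electronic energy with zero-point energy takes the place of electronic energy at B3LYP-D3(BJ)/def2-SVP in the gas phase: the two values count as about the same.

Enthalpy comes next, and the step has a 14.2 kcal/mol barrier above the reactant at its lowest located minimum, in enthalpy at ωB97M-V/def2-TZVP//B3LYP-D3(BJ)/def2-SVP in the gas phase. As a shift, the barrier, counted from the reactant at its lowest located minimum, moves by 0.6 kcal/mol when enthalpy takes the place of electronic energy at B3LYP-D3(BJ)/def2-SVP in the gas phase: the two values count as about the same.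

Then free energy, where the step has a 16.3 kcal/mol barrier above the reactant at its lowest located minimum, in free energy (harmonic, 1 atm) at ωB97M-V/def2-TZVP//B3LYP-D3(BJ)/def2-SVP in the gas phase. As a shift, the barrier, counted from the reactant at its lowest located minimum, rises by 1.5 kcal/mol when free energy (harmonic, 1 atm) takes the place of electronic energy at B3LYP-D3(BJ)/def2-SVP in the gas phase.

Treating the low modes after Grimme, the step has a 15.9 kcal/mol barrier above the reactant at its lowest located minimum, in free energy (low modes after Grimme, 1 atm) at ωB97M-V/def2-TZVP//B3LYP-D3(BJ)/def2-SVP in the gas phase. As a shift, the barrier, counted from the reactant at its lowest located minimum, rises by 1.1 kcal/mol when free energy (low modes after Grimme, 1 atm) takes the place of electronic energy at B3LYP-D3(BJ)/def2-SVP in the gas phase.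

The standard state is the remaining switch. For the harmonic treatment, the step has a 16.3 kcal/mol barrier above the reactant at its lowest located minimum, in free energy (harmonic, 1 M) at ωB97M-V/def2-TZVP//B3LYP-D3(BJ)/def2-SVP in the gas phase. For the Grimme treatment, it has a 15.9 kcal/mol barrier above the reactant at its lowest located minimum, in free energy (low modes after Grimme, 1 M) at ωB97M-V/def2-TZVP//B3LYP-D3(BJ)/def2-SVP in the gas phase.

On to the levels, keeping the geometries fixed. One set of structures, the saddle point and the minima on both sides as optimised at B3LYP-D3(BJ)/def2-SVP, gives a barrier in electronic energy above the reactant at its lowest located minimum in the gas phase of 10.6 kcal/mol at B3LYP-D3(BJ)/def2-SVP, 12.5 kcal/mol at M06-2X/6-31G(d), 13.9 kcal/mol at M06-2X/def2-TZVP and 14.8 kcal/mol at ωB97M-V/def2-TZVP. The same comparison can be written as shifts against the level of the geometries. Going from B3LYP-D3(BJ)/def2-SVP to M06-2X/6-31G(d)//B3LYP-D3(BJ)/def2-SVP, in electronic energy in the gas phase, raises the barrier, counted from the reactant at its lowest located minimum, by 1.9 kcal/mol. Likewise, going from B3LYP-D3(BJ)/def2-SVP to M06-2X/def2-TZVP//B3LYP-D3(BJ)/def2-SVP, in electronic energy in the gas phase, raises the barrier, counted from the reactant at its lowest located minimum, by 3.3 kcal/mol.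

Continuum media come last, with two models for each of two solvents. At B3LYP-D3(BJ)/def2-SVP, in electronic energy, a conductor-like polarizable continuum model of acetonitrile in place of the gas phase raises the barrier, counted from the reactant at its lowest located minimum, by 2.2 kcal/mol. With the second model for that solvent, at B3LYP-D3(BJ)/def2-SVP, in electronic energy, the SMD (solvation model based on density) continuum model of acetonitrile in place of the gas phase raises the barrier, counted from the reactant at its lowest located minimum, by 2.5 kcal/mol. The other solvent gets the same treatment. At B3LYP-D3(BJ)/def2-SVP, in electronic energy, a conductor-like polarizable continuum model of toluene in place of the gas phase raises the barrier, counted from the reactant at its lowest located minimum, by 1.2 kcal/mol. With its second model, at B3LYP-D3(BJ)/def2-SVP, in electronic energy, the SMD (solvation model based on density) continuum model of toluene in place of the gas phase raises the barrier, counted from the reactant at its lowest located minimum, by 1.2 kcal/mol.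

At the end of the path stands `[CH2:2]=[CH:5][CH2:1][CH2:6][N:9](CCC#N)[B:4](F)F`, where B4 keeps its two fluorines and N9, and C1 joins C6 to the new double bond. The step has a reaction energy of -26.1 kcal/mol between the minima at the two ends of the path, in electronic energy at ωB97M-V/def2-TZVP//B3LYP-D3(BJ)/def2-SVP in the gas phase. It also has a reaction energy of -25.6 kcal/mol between the minima at the two ends of the path, in electronic energy at B3LYP-D3(BJ)/def2-SVP in the gas phase.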